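On the left of `O=C1CC[N+:9](=[CH2:2])[N-:5]1.c1cc([C:6]#[CH:3])ccn1>>O=C1CC[N:9]2[CH2:2][CH:3]=[C:6](c3ccncc3)[N:5]12`, a methylene group, C2, stands on the positively charged ring nitrogen N9, the negatively charged nitrogen N5 carries the carbonyl group of the same ring, and a pyridine ring stands on the alkyne carbon C6, joined there through the ring position opposite its nitrogen, while the other alkyne carbon, C3, carries one hydrogen. As drawn, from left to right, this step is a 1,3-dipolar cycloaddition of an azomethine imine to an alkyne. The azomethine imine `[CH2:2]=[N+:9]1CCC(=O)[N-:5]1` is neutral overall: a five-membered ring that holds two adjacent nitrogens, a carbonyl group and two ring methylene groups. The alkyne `[CH:3]#[C:6]c1ccncc1` is a pyridine with a terminal ethynyl group. These two molecules combine into a single product, `O=C1CC[N:9]2[CH2:2][CH:3]=[C:6](c3ccncc3)[N:5]12`, which has two five-membered rings sharing one nitrogen-nitrogen bond. Two bonds form: C2-C3 joins the methylene carbon to the terminal alkyne carbon, and N5-C6 joins the negatively charged nitrogen to the carbon that bears the pyridine ring. C2-N9 drops to a single bond, and the formal charges on N5 and N9 are gone. C3-C6 drops from a triple to a double bond. The new ring runs through N9, C2, C3, C6 and N5. For both reaction energies the reactant side's energy is taken off the product side's: a difference between the separate, relaxed molecules of the two sides; the class is one in which two molecules become one; a single level serves throughout, B3LYP-D3(BJ)/def2-SVP in the gas phase, for geometries and harmonic frequencies too; each species counts as an ideal gas at 1 atm, 298.15 K. The correction of this step is +18.0 kcal/mol: its reaction energy is -60.2 kcal/mol in electronic energy and -42.2 kcal/mol in free energy. By itself the entropy term is +14.7 kcal/mol: of two molecules' translation and rotation only one molecule's is left in the product; zero-point energy and thermal enthalpy make up the other +3.3 kcal/mol of the correction. Class aside, over 22,021 computed steps in which two molecules become one, none larger than 28 non-hydrogen atoms, around a median of +18.1 kcal/mol, four in five of the corrections lie from +16.1 kcal/mol to +19.7 kcal/mol; so a step of no known class is estimated by its electronic reaction energy plus 18.1 kcal/mol, with 2.0 kcal/mol as the margin. That count is mostly of cycloadditions, though, and a whole class of any kind can lie outside its margin, often at about 15 kcal/mol. Set apart as this class, 137 counted steps show a median correction of +18.1 kcal/mol, with +16.6 kcal/mol to +19.4 kcal/mol for four in five; the step told here stands inside that range. The finer rule puts the reaction energy in free energy of a further step of the class at its electronic reaction energy plus 18.1 kcal/mol, margin 1.5 kcal/mol, that range's farthest reach from its median; the two margins come from how far the corrections scatter; the error of the level itself is in neither. For this step the count of molecules alone leads to -42.1 kcal/mol, the calculation to -42.2 kcal/mol: a gap of 0.1 kcal/mol, inside the count's margin of 2.0 kcal/mol. The class's rule, worked likewise: -60.2 kcal/mol plus 18.1 kcal/mol gives -42.1 kcal/mol, 0.1 kcal/mol from the computed -42.2 kcal/mol, inside the class's margin of 1.5 kcal/mol; here the two rules come equally near.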